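`COC(OC)c1cnc[c:8]([N:9]=[N+:1]=[N-:2])[n:7]1`

The azide group stands on C8, and C8 is bonded to the ring nitrogen N7. The other neighbour of N7 is the ring carbon that carries the dimethoxymethyl group. The azide chain runs from N9 through N1 to its terminal nitrogen N2. The step as drawn is `COC(OC)c1cnc[c:8]([N:9]=[N+:1]=[N-:2])[n:7]1>>COC(OC)c1cnc[c:8]2[n:9][n:1][n:2][n:7]12`. As drawn, from left to right, this step is an azide-tetrazole ring closure. One new bond is marked, N7-N2, and C8-N9 gains double-bond character in the same step. The drawn product holds a five-membered ring of four nitrogens and one carbon, fused to the six-membered ring.

From these structures one would expect the climb to be governed by a few costs. The forecaster reasoned that the ring would hold N7 and N2 near each other, so the penalty for bringing them together should be small. The forecaster reasoned that the main cost would be bending the linear azide and pushing electron density from N7 into the forming bond. The forecaster thought that the electron-poor ring would make N7 less nucleophilic and the closure harder. The dimethoxymethyl group was thought to change little. The forecaster judged that these costs would set the height of the barrier.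

For the energy of the step, the forecaster reasoned that the new tetrazole ring and the loss of the high-energy azide would count in favour of closure. Against this should stand a cost to the six-membered ring as N7 becomes a bridgehead, along with the tendency of electron-poor rings of this kind to stay as azides. The forecaster concluded that the balance would lie on the tetrazole side, in a mildly exothermic step.

Here the level is ωB97M-V/def2-TZVP//B3LYP-D3(BJ)/def2-SVP in the gas phase, energies are told in electronic energy and a barrier is measured from the reactant at its lowest located minimum, save where something else is named. The calculation arrives at a barrier of 20.6 kcal/mol in electronic energy above the reactant at its lowest located minimum at ωB97M-V/def2-TZVP//B3LYP-D3(BJ)/def2-SVP in the gas phase. Concerning the height of the climb, the blind forecast of 22.0 kcal/mol for the barrier in electronic energy above the reactant at its lowest located minimum at ωB97M-V/def2-TZVP//B3LYP-D3(BJ)/def2-SVP in the gas phase was 1.4 kcal/mol too high, which counts as a hit. A second starting point yields a barrier of 20.6 kcal/mol in electronic energy above the minimum at the reactant end of the path at ωB97M-V/def2-TZVP//B3LYP-D3(BJ)/def2-SVP in the gas phase.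

The next question is what the method does to this saddle point. Across the functionals, one set of structures, the saddle point and the minima on both sides as optimised at B3LYP-D3(BJ)/def2-SVP, gives a barrier in electronic energy above the reactant at its lowest located minimum in the gas phase of 21.1 kcal/mol at B3LYP-D3(BJ)/def2-SVP, 20.4 kcal/mol at PBE0-D3(BJ)/def2-TZVP, 22.5 kcal/mol at ωB97X-D/def2-TZVP and 20.6 kcal/mol at ωB97M-V/def2-TZVP. The level that produced the geometries serves as the reference for two shifts. Set against B3LYP-D3(BJ)/def2-SVP, PBE0-D3(BJ)/def2-TZVP//B3LYP-D3(BJ)/def2-SVP moves the barrier, counted from the reactant at its lowest located minimum, by 0.7 kcal/mol: the two values count as about the same; both barriers are in electronic energy in the gas phase. By the same reference, set against B3LYP-D3(BJ)/def2-SVP, ωB97X-D/def2-TZVP//B3LYP-D3(BJ)/def2-SVP raises the barrier, counted from the reactant at its lowest located minimum, by 1.4 kcal/mol; both barriers are in electronic energy in the gas phase.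

Two solvents, each in two continuum models, come last. At B3LYP-D3(BJ)/def2-SVP, in electronic energy, a conductor-like polarizable continuum model of acetonitrile in place of the gas phase lowers the barrier, counted from the reactant at its lowest located minimum, by 1.1 kcal/mol, and at B3LYP-D3(BJ)/def2-SVP, in electronic energy, the SMD (solvation model based on density) continuum model of acetonitrile in place of the gas phase lowers the barrier, counted from the reactant at its lowest located minimum, by 2.1 kcal/mol. For the second solvent, at B3LYP-D3(BJ)/def2-SVP, in electronic energy, a conductor-like polarizable continuum model of toluene in place of the gas phase moves the barrier, counted from the reactant at its lowest located minimum, by 0.6 kcal/mol: the two values count as about the same, and at B3LYP-D3(BJ)/def2-SVP, in electronic energy, the SMD (solvation model based on density) continuum model of toluene in place of the gas phase lowers the barrier, counted from the reactant at its lowest located minimum, by 1.4 kcal/mol.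

The path ends at the fused product. The step has a reaction energy of -2.6 kcal/mol in electronic energy between the minima at the two ends of the path at ωB97M-V/def2-TZVP//B3LYP-D3(BJ)/def2-SVP in the gas phase. The two species show a reaction energy of -2.6 kcal/mol in electronic energy between the reactant and the product, each at its lowest located minimum at ωB97M-V/def2-TZVP//B3LYP-D3(BJ)/def2-SVP in the gas phase. The geometry's own method gives a reaction energy of 3.0 kcal/mol in electronic energy between the minima at the two ends of the path at B3LYP-D3(BJ)/def2-SVP in the gas phase. The blind forecast of -4.0 kcal/mol for the reaction energy in electronic energy between the reactant and the product, each at its lowest located minimum at ωB97M-V/def2-TZVP//B3LYP-D3(BJ)/def2-SVP in the gas phase was 1.4 kcal/mol too low, which counts as a hit.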